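`[n:2]1[cH:7][cH:4][n:6]([CH3:3])[cH:8]1`

Two bonds carry this reaction: C3-C8 forms and C3-N6 breaks. The reactant is `[n:2]1[cH:7][cH:4][n:6]([CH3:3])[cH:8]1`, a five-membered ring in which the methyl carbon C3 hangs on the nitrogen N6. The product is `[N:2]1=[CH:7][CH:4]=[N:6][CH:8]1[CH3:3]`, where the same methyl group stands on C8, the ring carbon between the two nitrogens N6 and N2. C8 is bonded to N6 in both structures, so the methyl group moves from one ring atom to its direct neighbour.

The ring has to be redrawn around this shift. In the product C8 bears four single bonds, and the double bonds are drawn between N2 and C7 and between C4 and N6. The carbon-carbon bond C4-C7 is drawn single there.

What is open? How high does the energy stand while the methyl group is on its way? Where along the path does the transition state lie? How long are C3-C8 and C3-N6 at the points in between, and what bond order does each have there? Does the path run through one stage or through several?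

A convention comes before any number. For the energies, what follows is electronic energy at B3LYP-D3(BJ)/def2-SVP in the gas phase wherever nothing else is named, with each barrier counted from the minimum at the reactant end of the path. For the bonds, bond orders are Wiberg bond orders in the IAO basis and charges are IAO charges.

The place to look is the triangle of C3, N6 and C8. On the reactant side of the path the question is how long the bond from the methyl carbon to the nitrogen is, and how near the methyl carbon stands to C8. According to the calculation, 25% into the stretch of the path in which the bonds change, the electronic energy at B3LYP-D3(BJ)/def2-SVP in the gas phase stands at 47.4 kcal/mol above the minimum at the reactant end of the path; C3-C8 is 2.10 Å long (bond order 0.11), C3-N6 is 1.69 Å long (0.83).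

The next thing to look for is the top of the path. As to its position, the transition state comes at 54% of the stretch of the path in which the bonds change. In terms of the bonds, judged by how far the bond changes have come, the transition state is central.

How do the two bonds of the methyl carbon stand at this top? There, 54% into the stretch of the path in which the bonds change, the electronic energy at B3LYP-D3(BJ)/def2-SVP in the gas phase stands at 63.8 kcal/mol above the minimum at the reactant end of the path; C3-C8 is 1.96 Å long (bond order 0.44), C3-N6 is 1.93 Å long (0.45).

How far along is each bond when its own change is at its midpoint? For the new bond, C3-C8 reaches half of its change at 57% of the stretch of the path in which the bonds change. For the old one, C3-N6 reaches half of its change at 51% of that stretch.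

Is there any resting place on the way? In the computed profile, the path has a single stage.

Now the height of the climb itself. The path's own level yields a 63.8 kcal/mol barrier in electronic energy above the minimum at the reactant end of the path at B3LYP-D3(BJ)/def2-SVP in the gas phase. A single-point energy on the same geometries gives a 60.2 kcal/mol barrier in electronic energy above the minimum at the reactant end of the path at ωB97M-V/def2-TZVP//B3LYP-D3(BJ)/def2-SVP in the gas phase.

What remains is the product side. The things to read there are the distance from the methyl carbon back to N6, the length of its bond to C8, and the energy that the molecule still holds. Close to the end of the stretch the computed path shows where the atoms have arrived: 97% into the stretch of the path in which the bonds change, the electronic energy at B3LYP-D3(BJ)/def2-SVP in the gas phase stands at 34.4 kcal/mol above the minimum at the reactant end of the path; C3-C8 is 1.64 Å long (bond order 0.91), C3-N6 is 2.20 Å long (0.05).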